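`CC[C:10](=[C:5]=[O:9])[C:4](C)=[O:6].[CH:8]#[CH:1]`

The bonds to make, O6-C8 and C5-C1, can be read off `CC[C:10](=[C:5]=[O:9])[C:4](C)=[O:6].[CH:8]#[CH:1]>>CC[c:10]1[c:5](=[O:9])[cH:1][cH:8][o:6][c:4]1C`. As drawn, from left to right, this step is a [4+2] cycloaddition of an alpha-oxoketene with an alkyne to a 4H-pyran-4-one. No bond has to break outright, and every other change on the drawing is a change of bond order. Take the ketene partner first, `CC[C:10](=[C:5]=[O:9])[C:4](C)=[O:6]`. Its C10 carries an ethyl group and two further carbons: C5, the ketene carbon, doubly bonded to C10 and to O9, and C4, the ketone carbon, which bears a methyl group and is doubly bonded to O6. The other partner, `[CH:8]#[CH:1]`, is plain acetylene: C8 and C1 joined by a triple bond, with one hydrogen on each. The ketone oxygen O6 bonds to C8, and the ketene carbon C5 bonds to C1. The C8-C1 triple bond drops to a double bond. O6-C4 drops to a single bond, C4-C10 rises to a double bond, and C10-C5 drops to a single bond. The product `CC[c:10]1[c:4](C)[o:6][cH:8][cH:1][c:5]1=[O:9]` is a six-membered ring of five carbons and one oxygen, with O6 between C8 and C4, and with C5 as its ketone carbon, bonded to O9.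
A barrier is counted from the separated molecules; every barrier here is an electronic energy at B3LYP-D3(BJ)/def2-SVP; the geometries are those optimised in the gas phase, and a solvent model enters by single-point energies on them. This step's barrier is 18.2 kcal/mol in the gas phase and 19.6 kcal/mol in a conductor-like polarizable continuum model of toluene: the change of medium shifts the barrier by +1.4 kcal/mol. In the class as counted, 277 steps, the median shift of the barrier is +1.4 kcal/mol; eight of ten lie between +0.8 kcal/mol and +1.8 kcal/mol; this step belongs to those counted and lies within that span. As for a further step of this class, add 1.4 kcal/mol to its barrier in the gas phase to estimate the one in the conductor-like model of toluene, in most cases within 0.6 kcal/mol (so far does the span reach from its median); what the margin covers is the shift's spread among the counted steps, not a model's error. Put to this step, the rule gives 18.2 kcal/mol plus 1.4 kcal/mol, or 19.6 kcal/mol: to the tenth the barrier computed in the conductor-like model of toluene; had nothing been added, 1.4 kcal/mol would lie between the two.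

How often such an estimate holds was counted on some computed cases of the class; for further cases it may hold less often.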